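What becomes of the four-membered ring in this step, and which bonds change?

Start with the groups on the reacting atoms in `C[Si](C)(C)O[C@H:1]1[C:9](C)=[CH:8][C:7]1=O>>C[Si](C)(C)O/[CH:1]=[C:9](/C)[CH:8]=[C:7]=O`. C1 carries a trimethylsilyloxy group and one hydrogen, and it is drawn as a stereocentre. Its ring neighbour C9 carries a methyl group, C8 carries one hydrogen, and C7 carries a carbonyl oxygen. As drawn, from left to right, this step is an electrocyclic ring opening of a cyclobutenone to a vinylketene.

The reactant is a four-membered ring with a ketone and one carbon-carbon double bond in it. The product is an open chain with two carbon-carbon double bonds. No atoms that stand apart in the reactant become bonded in the product. C7-C1 breaks, and the ring opens there. C9-C1 rises to a double bond, C8-C9 drops to a single bond, and C7-C8 rises to a double bond. C7 now stands between two double bonds, one to C8 and one to its oxygen. C1 is no stereocentre in the product. Across the C9-C1 double bond, the drawing places the trimethylsilyloxy group on the same side as C8 and the methyl group on the opposite side.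

The geometries come from B3LYP-D3(BJ)/def2-SVP and stay the same at both levels; electronic energies in the gas phase are used throughout; by reaction energy is meant the difference between the minima at the two ends of the path. At B3LYP-D3(BJ)/def2-SVP this step's reaction energy is -5.2 kcal/mol; at B3LYP-D3(BJ)/def2-TZVP it is -7.0 kcal/mol: the reaction energy shifts by -1.8 kcal/mol. Over 127 counted steps of this class, shifts run from -2.2 kcal/mol to -1.0 kcal/mol in eight cases of ten, with a median of -1.7 kcal/mol; this step, one of those counted, lies inside that span. With a further step of this class in hand, its reaction energy at B3LYP-D3(BJ)/def2-SVP less 1.7 kcal/mol stands for the one at B3LYP-D3(BJ)/def2-TZVP; the margin is 0.7 kcal/mol (how far the span above reaches from its median); it is the shift's spread that the margin measures: how near either level comes to the true value is another matter. On this step: -5.2 kcal/mol less 1.7 kcal/mol gives -6.9 kcal/mol; at B3LYP-D3(BJ)/def2-TZVP the calculation gives -7.0 kcal/mol, a gap of 0.1 kcal/mol, inside the margin.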